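`C[C@H:5](C1CCC1)[OH:9].C/[CH:7]=[N:6]/C`

Methyl and cyclobutyl groups sit on C5, a methyl group and a hydrogen on C7, and a methyl group on N6, as the drawing shows: `C[C@H:5](C1CCC1)[OH:9].C/[CH:7]=[N:6]/C>>C[C:5](C1CCC1)=[O:9].C[CH2:7][NH:6]C`. As drawn, from left to right, this step is an uncatalysed transfer of two hydrogens from an alcohol to an imine.

What are the molecules on the left? The alcohol `C[C@@H:5]([OH:9])C1CCC1` has O9 on C5, with H9 on that oxygen and H5 on the same carbon. C5 bears four different groups and is drawn with a defined configuration. The imine `C/[CH:7]=[N:6]/C` has a double bond between C7 and N6, with its two methyl groups drawn trans across that bond.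

What are the molecules on the right? The ketone `C[C:5](=[O:9])C1CCC1` has no hydrogen left on C5, and O9 is its carbonyl oxygen. The amine `C[CH2:7][NH:6]C` has C7 as the methylene carbon of an ethyl group, and N6 carries that ethyl group, a methyl group and the former H9.

Which bonds change? H5 passes from C5 to C7: H5-C5 breaks and H5-C7 forms. H9 passes from O9 to N6: O9-H9 breaks and H9-N6 forms. C5-O9 rises to a double bond, and C7-N6 drops to a single bond.

The comparison is of electronic energies in the gas phase; a reaction energy is the difference between the separate, relaxed molecules of the two sides; both levels are run on one set of geometries, from B3LYP-D3(BJ)/def2-SVP.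

From B3LYP-D3(BJ)/def2-SVP to B3LYP-D3(BJ)/def2-TZVP this step's reaction energy goes from -8.5 kcal/mol to -7.9 kcal/mol; that is a shift of +0.6 kcal/mol.

In this class, with 188 steps counted, the same change of level shifts the reaction energy by +2.1 kcal/mol in the median, by +1.2 kcal/mol to +3.2 kcal/mol in eight of ten; this step is among those counted and lies under that span.

For a further step in this class, the reaction energy at B3LYP-D3(BJ)/def2-TZVP is estimated as the one at B3LYP-D3(BJ)/def2-SVP plus 2.1 kcal/mol; 1.1 kcal/mol is the margin (how far that span reaches from its median); it is the shift's spread that the margin measures: how near either level comes to the true value is another matter; in this class the margin exceeds half of the median shift (1.1 kcal/mol against 2.1 kcal/mol): eight of ten counted steps shift the same way, by anything from +1.2 kcal/mol to +3.2 kcal/mol, so the rule gives the direction rather than the size.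

Worked on this step, -8.5 kcal/mol plus 2.1 kcal/mol makes -6.4 kcal/mol; the calculation at B3LYP-D3(BJ)/def2-TZVP has -7.9 kcal/mol; the difference, 1.5 kcal/mol, is outside the margin; the rule aside, only 0.6 kcal/mol separates the value at B3LYP-D3(BJ)/def2-SVP from the value at B3LYP-D3(BJ)/def2-TZVP: the estimate lies further off than that.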